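`c1ccc([C:3]2=[C:4](c3ccncc3)[C:8](=[O:5])[C:10](=[O:6])[O:2]2)cc1`

A: The molecule holds a five-membered ring. O2 links C3 and C10 in that ring. C3 carries a phenyl group and C4 carries a pyridyl group. C8 and C10 are neighbouring carbonyl carbons, with O5 on C8 and O6 on C10.

B: And the step itself?

A: Here it is as drawn: `c1ccc([C:3]2=[C:4](c3ccncc3)[C:8](=[O:5])[C:10](=[O:6])[O:2]2)cc1>>[O+:6]#[C-:10].c1ccc([C:3](=[O:2])[C:4](c2ccncc2)=[C:8]=[O:5])cc1`. As drawn, from left to right, this step is a loss of carbon monoxide from a furan-2,3-dione to an alpha-oxoketene.

B: Which bonds have to go?

A: O2-C10 and C10-C8 break, so C10 leaves with O6. In the drawing O2-C3 rises to a double bond, C4-C3 drops to a single bond, C8-C4 rises to a double bond and C10-O6 rises to a triple bond. O2 ends up as the ketone oxygen on C3, and C8 with O5 becomes the ketene end on C4.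

B: What would one expect from the structures alone? Which of the two breaking bonds should give way first?

A: The forecaster reasoned that the bond between the carbonyl carbons C10 and C8 would be weak. It thought that O2-C10 would stay strong until the lone pair on O2 had been redirected into C3. The forecaster expected C10-C8 to lengthen first and O2-C10 to follow in a single event.

B: And the height of the barrier, and the place of the transition state?

A: The forecaster reasoned that this loss would require considerable heating. From that it guessed a figure for the barrier. The forecaster pictured a transition state roughly midway along the path.

B: Then let us walk the path itself. What are the conventions?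

A: Energies are given in electronic energy at B3LYP-D3(BJ)/def2-SVP in the gas phase, unless something else is named, and a barrier is counted from the minimum at the reactant end of the path. The charges are IAO charges and the bond orders are of Wiberg's kind, in the IAO basis.

B: How do O2-C10 and C10-C8 stand on the climb?

A: 24% into the stretch of the path in which the bonds change, the electronic energy at B3LYP-D3(BJ)/def2-SVP in the gas phase stands at 24.4 kcal/mol above the minimum at the reactant end of the path; O2-C10 is 1.81 Å long (bond order 0.51), C10-C8 is 1.77 Å long (0.70).

B: Which of O2-C10 and C10-C8 changes first?

A: The blind forecast that C10-C8 would change before O2-C10 along the path does not hold: along the path C10-C8 lags behind O2-C10. O2-C10 is half changed at 25% of the stretch of the path in which the bonds change, and C10-C8 is half changed at 43% of that stretch.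

B: In how many stages do the bonds change?

A: The blind forecast that the path would run in one stage holds: along the path the bonds change in one stage.

B: Where does the transition state lie?

A: The transition state comes at 52% of the stretch of the path in which the bonds change. The blind forecast that the transition state would be central does not hold: judged by how far the bond changes have come, the transition state is late.

B: How high is it?

A: The calculation finds a barrier of 33.1 kcal/mol in electronic energy above the minimum at the reactant end of the path at B3LYP-D3(BJ)/def2-SVP in the gas phase. Beside it stands a barrier of 31.1 kcal/mol in electronic energy above the minimum at the reactant end of the path at ωB97M-V/def2-TZVP//B3LYP-D3(BJ)/def2-SVP in the gas phase. The blind forecast of 32.0 kcal/mol for the barrier in electronic energy above the minimum at the reactant end of the path at B3LYP-D3(BJ)/def2-SVP in the gas phase came out 1.1 kcal/mol too low, which counts as a hit.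

B: What do O2-C10 and C10-C8 look like at the last point of the stretch?

A: 99% into the stretch of the path in which the bonds change, the electronic energy at B3LYP-D3(BJ)/def2-SVP in the gas phase stands at 28.8 kcal/mol above the minimum at the reactant end of the path; O2-C10 is 2.50 Å long (bond order 0.06), C10-C8 is 2.69 Å long (0.05). The point at 99% of that stretch is not the path's end: its energy stands 5.8 kcal/mol above the minimum at the product end of the path. The calculation gives a reaction energy of 23.0 kcal/mol in electronic energy between the minima at the two ends of the path at B3LYP-D3(BJ)/def2-SVP in the gas phase. This step's reaction energy is better taken from ωB97M-V/def2-TZVP, which on the same geometries gives +15.0 kcal/mol.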